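Notes for later. Bonds to make and break in `C[C:9](=[O:6])[CH:5]=[C:1]=[O:3].CS[C:2]#[CH:10]>>CS[c:2]1[c:1](=[O:3])[cH:5][c:9](C)[o:6][cH:10]1`: O6-C10 and C1-C2 form, and no bond breaks outright. The rest is a reshuffle of bonds already there.

Start with the partners. `C[C:9](=[O:6])[CH:5]=[C:1]=[O:3]` is a ketene with an acetyl group on it: C1 is the ketene carbon, double-bonded to O3 and to C5; C5 carries one hydrogen and links on to C9; C9 holds a methyl group and the carbonyl oxygen O6. `[CH:10]#[C:2]SC` is a terminal alkyne: C2 carries the methylthio group through sulfur, C10 carries the hydrogen, and C10-C2 is the triple bond.

Now the ends of each partner. The chain O6, C9, C5, C1 has four atoms, with O6 and C1 at its ends. The alkyne offers two atoms, C10 and C2. O6 goes to C10 and C1 goes to C2, so the sulfur group lands on the carbon next to C1, and C10, with its hydrogen, ends up next to the ring oxygen.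

`CS[c:2]1[cH:10][o:6][c:9](C)[cH:5][c:1]1=[O:3]` is the result, drawn with a six-membered ring that holds one oxygen. Walking round it gives O6, C9, C5, C1, C2, C10 and back to O6.

Inside the chain the bonds have to shift. O6-C9 starts as a carbonyl double bond and drops to a single bond, and O6 becomes the ring oxygen between C9 and C10. C9-C5 rises to a double bond. C5-C1 drops to a single bond. C10-C2, the triple bond of the alkyne, is a double bond in the ring as drawn. O3 stays on C1 as the carbonyl oxygen of the product, and the methyl group stays on C9.

How high is the barrier to this step?

Energies are electronic, at B3LYP-D3(BJ)/def2-SVP; the barrier is counted from the complex of the two partners; each number in a solvent rests on single points at the gas-phase geometries and is set against the gas phase; 0.5 kcal/mol or less counts as about the same. The calculation gives this step a barrier of 20.4 kcal/mol in the gas phase. For acetonitrile, the conductor-like model raises the barrier by 1.7 kcal/mol; SMD raises it by 1.3 kcal/mol. For toluene, the conductor-like model raises the barrier by 0.9 kcal/mol; SMD raises it by 0.5 kcal/mol: the second counts as about the same as in the gas phase. Of the two solvents in the conductor-like model, acetonitrile gives the higher barrier, by 0.8 kcal/mol. Charges are IAO charges. The labelled atoms are O6, C9, C5, C1 and O3 of the ketene and C2 and C10 of the alkyne: at them O6-C10 and C1-C2 form, and O6-C9, C9-C5, C5-C1, C10-C2 and C1-O3 are the bonds whose order changes. At the transition state the labelled atoms bear 0.15 e less charge, signs aside, than at the reactant end of the path. Of every 100 steps computed alike whose labelled atoms bear over 0.10 e less charge, signs aside, at the transition state, acetonitrile in the conductor-like model lowers the barrier in 30, leaves it about the same in 35 and raises it in 35: this step is one of the 35 with the higher barrier; in SMD acetonitrile raises this step's barrier.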